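Two bonds have to be made or broken in `C[BH-:1](C)[O+:7]=[C:3](C)C1CCC1>>C[B:1](C)[O:7][C@@H:3](C)C1CCC1`: H1-C3 forms and B1-H1 breaks. The step drawn here, read from left to right, is a hydride shift from boron to carbon in the Lewis adduct of a borane and a carbonyl compound. One molecule stands on each side of the arrow, and the atoms on both sides are the same. The reactant `C[BH-:1](C)[O+:7]=[C:3](C)C1CCC1` is neutral overall and carries two formal charges, a negative one on B1 and a positive one on O7. B1 bears two methyl groups, H1 and O7, four substituents in all. O7 is joined to B1 by a single bond and to C3 by a double bond. C3 bears, besides O7, a methyl group and a cyclobutyl group, whose ring of four carbon atoms is attached to C3 through one of them. No atom of the reactant carries a stereo mark. B1, O7 and C3 form an open chain with O7 at its centre, B1 and C3 have no bond to each other, and H1 has to pass from one end of that chain to the other. In the same step C3-O7 drops to a single bond. B1-O7 is drawn as a single bond on both sides of the arrow. The methyl groups and the cyclobutyl ring are drawn unchanged, and no new ring forms. New in the product `C[B:1](C)[O:7][C@@H:3](C)C1CCC1` is the H1-C3 bond: C3 now bears four different groups, namely the former H1, O7, a methyl group and the cyclobutyl group, and is drawn with one definite configuration. B1 now bears three substituents, the two methyl groups and O7, and both formal charges are gone. Geometries from B3LYP-D3(BJ)/def2-SVP; on them electronic energies in the gas phase, barriers from the reactant at its lowest located minimum. -1.1 kcal/mol: by so much this step's barrier moves from B3LYP-D3(BJ)/def2-SVP, 13.3 kcal/mol, to ωB97M-V/def2-TZVP, 12.2 kcal/mol. For that change the class's median is -1.8 kcal/mol over 120 steps computed alike; eight of ten lie between -2.6 kcal/mol and -0.8 kcal/mol; this step lies inside that span. In eight of ten or more of these steps the class's median, added to the barrier at B3LYP-D3(BJ)/def2-SVP, gave the barrier at ωB97M-V/def2-TZVP to within 1.0 kcal/mol: on a next step of the class computed alike allow for that much. On this step itself 13.3 kcal/mol with the median added gives 11.5 kcal/mol, 0.7 kcal/mol from the 12.2 kcal/mol at ωB97M-V/def2-TZVP: within that allowance; taken as it is, the barrier at B3LYP-D3(BJ)/def2-SVP misses that at ωB97M-V/def2-TZVP by 1.1 kcal/mol; this step is one of the 120 steps counted.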